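Which bonds have to be made and broken in `CO[B:3](OC)[C@@H:8]1[CH:7]=[CH:5][CH:1]=[C:9]1C>>CO[B:3](OC)[C@H:7]1[CH:8]=[C:9](C)[CH:1]=[CH:5]1`? B3-C7 forms and B3-C8 breaks. The boron atom with its two methoxy groups thus passes from C8 to its ring neighbour C7, while the methyl group stays on C9. Within the ring, C8-C9 rises to a double bond and C5-C1 rises to a double bond; C7-C5 drops to a single bond and C1-C9 drops to a single bond.

The step drawn here, read from left to right, is a [1,5]-sigmatropic shift of a boryl group around a cyclopentadiene ring.

What has to be known before anyone quotes a barrier for this shift? How high is the saddle point, in which kind of energy, and counted from where? Unless something else is named, barriers are counted from the reactant at its lowest located minimum and given in electronic energy, in the gas phase, at ωB97M-V/def2-TZVP//B3LYP-D3(BJ)/def2-SVP. The bare electronic energy comes first, and the calculation gives the step a barrier of 15.8 kcal/mol above the reactant at its lowest located minimum, in electronic energy at ωB97M-V/def2-TZVP//B3LYP-D3(BJ)/def2-SVP in the gas phase.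

What happens once zero-point energy is counted? The step then faces a barrier of 14.6 kcal/mol above the reactant at its lowest located minimum, in electronic energy with zero-point energy at ωB97M-V/def2-TZVP//B3LYP-D3(BJ)/def2-SVP in the gas phase. The next term to examine is the enthalpy of activation, which is the difference in enthalpy between the transition state and the reactant. For this quantity, the computed step has a barrier of 14.4 kcal/mol above the reactant at its lowest located minimum, in enthalpy at ωB97M-V/def2-TZVP//B3LYP-D3(BJ)/def2-SVP in the gas phase.

What does free energy say? The harmonic treatment brings a barrier of 15.0 kcal/mol above the reactant at its lowest located minimum, in free energy (harmonic, 1 atm) at ωB97M-V/def2-TZVP//B3LYP-D3(BJ)/def2-SVP in the gas phase. The low modes can be handled another way, and that treatment brings a barrier of 14.8 kcal/mol above the reactant at its lowest located minimum, in free energy (low modes after Grimme, 1 atm) at ωB97M-V/def2-TZVP//B3LYP-D3(BJ)/def2-SVP in the gas phase.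

A sceptic still asks about the standard state. For the harmonic treatment, the calculation reports a barrier of 15.0 kcal/mol above the reactant at its lowest located minimum, in free energy (harmonic, 1 M) at ωB97M-V/def2-TZVP//B3LYP-D3(BJ)/def2-SVP in the gas phase. For the low modes after Grimme, it reports a barrier of 14.8 kcal/mol above the reactant at its lowest located minimum, in free energy (low modes after Grimme, 1 M) at ωB97M-V/def2-TZVP//B3LYP-D3(BJ)/def2-SVP in the gas phase.

From where should the count start? Only one molecule takes part, so separated partners do not come into the question. The minimum at the reactant end of the path is a starting point of its own, and from it the step has a barrier of 14.7 kcal/mol above the minimum at the reactant end of the path, in electronic energy at ωB97M-V/def2-TZVP//B3LYP-D3(BJ)/def2-SVP in the gas phase.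

Where does the step lead? The calculation finds a reaction energy that comes to 1.1 kcal/mol between the minima at the two ends of the path, in electronic energy at B3LYP-D3(BJ)/def2-SVP in the gas phase. The computed path has a reaction energy that comes to 0.7 kcal/mol between the minima at the two ends of the path, in electronic energy at ωB97M-V/def2-TZVP//B3LYP-D3(BJ)/def2-SVP in the gas phase.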